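In the reaction `Fc1cc(F)cc([C:4](/[CH:9]=[CH:1]\[CH3:2])=[O:7])c1>>Fc1cc(F)cc(/[C:4](=[CH:9]/[CH:1]=[CH2:2])[OH:7])c1`, the carbonyl carbon C4 carries a phenyl ring with two fluorine atoms and the alkene carbon C9. C9 is double-bonded to C1, and C1 bears the methyl carbon C2, whose hydrogen H2 is the atom that moves. The oxygen O7 sits on C4 and receives H2. Across the step, H2-O7 forms and H2-C2 breaks. C2-C1 rises to a double bond, C9-C4 rises to a double bond, C1-C9 drops to a single bond, and C4-O7 drops to a single bond. The two fluorine atoms stand on the ring, outside this set of changing bonds.

As drawn, from left to right, this step is a [1,5] sigmatropic shift of hydrogen from a methyl group, cis to the carbonyl group, to the oxygen of an enone or enal, giving a dienol.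

How high is the saddle point between these two structures? What becomes of that number as terms are brought in beside the bare electronic energy, and from which point is it counted? Where does the step end, relative to its start?

The setting, unless another is named: electronic energy, ωB97M-V/def2-TZVP//B3LYP-D3(BJ)/def2-SVP, the gas phase, with a barrier measured from the reactant at its lowest located minimum.

For this hydrogen transfer, the calculation finds a 30.3 kcal/mol barrier at ωB97M-V/def2-TZVP//B3LYP-D3(BJ)/def2-SVP in the gas phase, in electronic energy, above the reactant at its lowest located minimum. The first term to bring in belongs to the vibrations. Zero-point energy is the vibrational energy that a molecule keeps even in its lowest vibrational state. With this term in place, the saddle point stands at a 27.6 kcal/mol barrier at ωB97M-V/def2-TZVP//B3LYP-D3(BJ)/def2-SVP in the gas phase, in electronic energy with zero-point energy, above the reactant at its lowest located minimum. Alongside this, the barrier, counted from the reactant at its lowest located minimum, falls by 2.7 kcal/mol when electronic energy with zero-point energy takes the place of electronic energy at B3LYP-D3(BJ)/def2-SVP in the gas phase.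

The next kind of energy is enthalpy, which places the saddle point at a 26.8 kcal/mol barrier at ωB97M-V/def2-TZVP//B3LYP-D3(BJ)/def2-SVP in the gas phase, in enthalpy, above the reactant at its lowest located minimum. Alongside this, the barrier, counted from the reactant at its lowest located minimum, falls by 3.5 kcal/mol when enthalpy takes the place of electronic energy at B3LYP-D3(BJ)/def2-SVP in the gas phase.

Free energy comes next, and the harmonic treatment yields a 29.3 kcal/mol barrier at ωB97M-V/def2-TZVP//B3LYP-D3(BJ)/def2-SVP in the gas phase, in free energy (harmonic, 1 atm), above the reactant at its lowest located minimum. Alongside this, the barrier, counted from the reactant at its lowest located minimum, moves by 1.0 kcal/mol when free energy (harmonic, 1 atm) takes the place of electronic energy at B3LYP-D3(BJ)/def2-SVP in the gas phase: the two values count as about the same. The treatment of the low modes is a further choice, and it yields a 28.6 kcal/mol barrier at ωB97M-V/def2-TZVP//B3LYP-D3(BJ)/def2-SVP in the gas phase, in free energy (low modes after Grimme, 1 atm), above the reactant at its lowest located minimum.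

What of the standard state? The harmonic treatment then yields a 29.3 kcal/mol barrier at ωB97M-V/def2-TZVP//B3LYP-D3(BJ)/def2-SVP in the gas phase, in free energy (harmonic, 1 M), above the reactant at its lowest located minimum. The low-mode treatment yields a 28.6 kcal/mol barrier at ωB97M-V/def2-TZVP//B3LYP-D3(BJ)/def2-SVP in the gas phase, in free energy (low modes after Grimme, 1 M), above the reactant at its lowest located minimum.

Where does the count begin? The path opens at a minimum of its own, and from this point the calculation places a 30.2 kcal/mol barrier at ωB97M-V/def2-TZVP//B3LYP-D3(BJ)/def2-SVP in the gas phase, in electronic energy, above the minimum at the reactant end of the path.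

The step ends at the dienol `C=C/C=C(\O)c1cc(F)cc(F)c1`. It carries a 9.4 kcal/mol reaction energy at ωB97M-V/def2-TZVP//B3LYP-D3(BJ)/def2-SVP in the gas phase, in electronic energy, between the minima at the two ends of the path. It also shows a 9.6 kcal/mol reaction energy at B3LYP-D3(BJ)/def2-SVP in the gas phase, in electronic energy, between the minima at the two ends of the path.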